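Which groups sit on or next to the reacting atoms? The step as drawn is `C[C:7]([CH3:9])=[C:1](C)[CH-:8][N+:3]#[C:4]c1cccc(Cl)c1>>C[C:7](=[CH2:9])/[C:1](C)=[CH:8]\[N:3]=[CH:4]\c1cccc(Cl)c1`.

The step drawn here, read from left to right, is a [1,6] shift of hydrogen from a methyl group, cis to the dipole on the far carbon of the vinyl group, to the nitrile carbon of a C-vinyl nitrile ylide, giving a 2-azatriene.

What stands at each end of the reactant, `C[C:7]([CH3:9])=[C:1](C)[CH-:8][N+:3]#[C:4]c1cccc(Cl)c1`? C9 is a methyl carbon bonded to C7, and C7 bears a second methyl group and a double bond to C1. C1 bears a methyl group of its own and is bonded to C8. C8 carries one hydrogen and the formal negative charge. N3, bonded to C8, carries the formal positive charge and a triple bond to C4. C4 has no hydrogen and bears a phenyl ring with a chlorine meta to the point of attachment.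

What is the molecule on the other side? The product, `[CH2:9]=[C:7](C)/[C:1](C)=[CH:8]\[N:3]=[CH:4]\c1cccc(Cl)c1`, carries no formal charge. Its chain of six atoms runs from C9 through C7, C1, C8 and N3 to C4, with double and single bonds in alternation. As drawn, C7 and N3 stand cis across C1-C8, and the aryl ring stands trans to C8 across the carbon-nitrogen double bond.

Which bonds to hydrogen change? H9-C4 forms and H9-C9 breaks: H9 passes from C9 to C4, which leaves C9 as a methylene end.

And the bonds of the chain? C9-C7 rises to a double bond, and so does C1-C8. C7-C1 drops to a single bond. The carbon-nitrogen triple bond of the reactant is a double bond in the product.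

A reaction energy is the difference between the reactant and the product, each at its lowest located minimum; the geometries come from B3LYP-D3(BJ)/def2-SVP and stay the same at both levels; all energies are electronic energies in the gas phase.

This step's reaction energy is -25.8 kcal/mol at B3LYP-D3(BJ)/def2-SVP and -28.5 kcal/mol at ωB97M-V/def2-TZVP; the shift is -2.7 kcal/mol.

Within the class, over 166 counted steps, the shift has a median of -4.0 kcal/mol, eight of ten from -5.5 kcal/mol to -2.6 kcal/mol; this step is among those counted and lies inside that span.

For a further step of this class, its reaction energy at B3LYP-D3(BJ)/def2-SVP less 4.0 kcal/mol stands for the one at ωB97M-V/def2-TZVP, with a margin of 1.5 kcal/mol (how far that span reaches from its median); that margin is on the change of level alone.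

Applied to this step, the rule turns -25.8 kcal/mol into -29.8 kcal/mol (less 4.0 kcal/mol); at ωB97M-V/def2-TZVP the calculation gives -28.5 kcal/mol; the two values lie 1.3 kcal/mol apart, inside the margin; without the median shift the two values lie 2.7 kcal/mol apart.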